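`C[N+:6]([C-:1](C1CC1)[CH:5]=[CH2:2])=[CH2:4]`

The carbon C1 carries a formal negative charge and a three-membered carbon ring. It is bonded to N6, which carries a formal positive charge and a methyl group. C1 also bears the vinyl group of C5 and C2, and N6 bears the methylene end C4. The reactant is `C=C[C-](C1CC1)[N+](=C)C`, and the whole step reads `C[N+:6]([C-:1](C1CC1)[CH:5]=[CH2:2])=[CH2:4]>>C[N:6]1[C:1](C2CC2)=[CH:5][CH2:2][CH2:4]1`.

C4-C2 forms. C1-C5 rises to a double bond, C5-C2 drops to a single bond and N6-C4 drops to a single bond. The product `CN1CCC=C1C1CC1` has a five-membered ring containing the nitrogen. The step drawn here, read from left to right, is a 1,5-electrocyclisation of a C-vinyl azomethine ylide.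

How high is the barrier of this closure? Which number does each kind of energy give? From where is it counted?

Energies are given in electronic energy at ωB97M-V/def2-TZVP//B3LYP-D3(BJ)/def2-SVP in the gas phase, unless something else is named, and a barrier is counted from the reactant at its lowest located minimum. On that footing, the step faces an 11.5 kcal/mol barrier in electronic energy above the reactant at its lowest located minimum at ωB97M-V/def2-TZVP//B3LYP-D3(BJ)/def2-SVP in the gas phase.

What comes with the zero-point energy? The calculation has an 11.1 kcal/mol barrier in electronic energy with zero-point energy above the reactant at its lowest located minimum at ωB97M-V/def2-TZVP//B3LYP-D3(BJ)/def2-SVP in the gas phase. Going from electronic energy to electronic energy with zero-point energy at B3LYP-D3(BJ)/def2-SVP in the gas phase moves the barrier, counted from the reactant at its lowest located minimum, by 0.4 kcal/mol, which counts as about the same.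

Enthalpy is the next kind of energy, and here the step has a 10.7 kcal/mol barrier in enthalpy above the reactant at its lowest located minimum at ωB97M-V/def2-TZVP//B3LYP-D3(BJ)/def2-SVP in the gas phase.

The next quantity is the one that enters the rate constant of the step.

The harmonic treatment yields a 10.9 kcal/mol barrier in free energy (harmonic, 1 atm) above the reactant at its lowest located minimum at ωB97M-V/def2-TZVP//B3LYP-D3(BJ)/def2-SVP in the gas phase. With the low modes treated differently, the step shows an 11.2 kcal/mol barrier in free energy (low modes after Grimme, 1 atm) above the reactant at its lowest located minimum at ωB97M-V/def2-TZVP//B3LYP-D3(BJ)/def2-SVP in the gas phase.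

What of the standard state? The harmonic treatment now yields a 10.9 kcal/mol barrier in free energy (harmonic, 1 M) above the reactant at its lowest located minimum at ωB97M-V/def2-TZVP//B3LYP-D3(BJ)/def2-SVP in the gas phase. The treatment of the low modes gives an 11.2 kcal/mol barrier in free energy (low modes after Grimme, 1 M) above the reactant at its lowest located minimum at ωB97M-V/def2-TZVP//B3LYP-D3(BJ)/def2-SVP in the gas phase.

Every barrier so far shares the zero named at the outset. The minimum at the reactant end of the path is a starting point of its own, and counted from there the step has an 8.1 kcal/mol barrier in electronic energy above the minimum at the reactant end of the path at ωB97M-V/def2-TZVP//B3LYP-D3(BJ)/def2-SVP in the gas phase.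

Where does the step lead?

The closure has a -49.4 kcal/mol reaction energy in electronic energy between the minima at the two ends of the path at ωB97M-V/def2-TZVP//B3LYP-D3(BJ)/def2-SVP in the gas phase.

The closure also has a -42.2 kcal/mol reaction energy in electronic energy between the minima at the two ends of the path at B3LYP-D3(BJ)/def2-SVP in the gas phase.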